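`COC(=O)O[C:7]1=[CH:2][CH:4]=[CH:1][C@H:6]1[SiH3:9]>>COC(=O)O[C:7]1([SiH3:9])[CH:2]=[CH:4][CH:1]=[CH:6]1`

`CO[C:7]1=[CH:2][CH:4]=[CH:1][C@@H:6]1[SiH3:9]>>CO[C:7]1([SiH3:9])[CH:2]=[CH:4][CH:1]=[CH:6]1`

Taken from left to right as drawn, the one reaction is a [1,5]-sigmatropic shift of a silyl group around a cyclopentadiene ring and so is the other.

The single change between the two structures is the group on C7: a methoxycarbonyloxy group in the methoxycarbonyloxy member, a methoxy group in the methoxy member, each joined to C7 through an oxygen atom. On the left-hand side of each reaction, C6 is the saturated ring carbon, and it bears the silyl group and one hydrogen; C7, directly bonded to C6, bears the varied group and no hydrogen, and it is part of a ring double bond. On the right-hand side, C7 is the saturated ring carbon, and it bears both the silyl group and the varied group, while C6 is a doubly bonded ring carbon with one hydrogen. In both members the right-hand side has the new bond Si9-C7, and Si9-C6 is lost. In the ring, C6-C1 rises to a double bond and C2-C4 rises to a double bond, while C7-C2 drops to a single bond and C4-C1 drops to a single bond. On each side the varied group stands on C7, an atom whose bonds change: on the left-hand side it is next to C6, the carbon that holds Si9, and on the right-hand side it shares its carbon with Si9.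

The four reaction energies are electronic energies, computed at B3LYP-D3(BJ)/def2-SVP; both reaction energies are defined alike: the difference between the reactant and the product, each at its lowest located minimum, with the left-hand side subtracted; two reaction energies within 1.0 kcal/mol of each other are too close to call; otherwise the more negative one is named as the lower; the same structures, those optimised in the gas phase, are used in both media.

The reaction energies in the gas phase are 8.2 kcal/mol (the methoxycarbonyloxy member) and 14.8 kcal/mol (the methoxy member), so that the methoxycarbonyloxy member lies 6.6 kcal/mol lower.

For the reaction energy in a conductor-like polarizable continuum model of toluene the calculation returns 7.9 kcal/mol for the methoxycarbonyloxy member and 14.8 kcal/mol for the methoxy member; the difference comes to 6.9 kcal/mol, and the lower value belongs to the methoxycarbonyloxy member.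

On paper, the methoxy member's reaction forwards and the methoxycarbonyloxy member's backwards add up to an exchange, whose energy is the methoxy member's reaction energy less the methoxycarbonyloxy member's.

As the medium changes, the methoxycarbonyloxy member's reaction energy shifts by -0.3 kcal/mol, the methoxy member's by 0.0 kcal/mol; the difference reads +6.6 kcal/mol in the gas phase and +6.9 kcal/mol in the conductor-like model of toluene and so changes by 0.3 kcal/mol.

Within the class (127 counted pairs from 106 reactions), a pair's difference changes by a median of 0.2 kcal/mol, against 0.1 kcal/mol for a reaction energy alone, both as sizes; in eight pairs out of ten the change is 0.3 kcal/mol or less; a lower member is named in the gas phase in 108 pairs; in the conductor-like model of toluene that member stays lower in 105, gives way in none, and the call is too close in 3; that count includes this pair.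

On a further pair from this class, take the difference as it stands in the gas phase and use that value in the conductor-like model of toluene: eight pairs out of ten stay within 0.3 kcal/mol; in 105 of the 108 ranked pairs the lower member stays the same; in this class one reaction energy alone shifts no more than a difference changes: 0.1 kcal/mol against 0.2 kcal/mol in the median; the counts compare one setting with the other and give no verdict on the continuum model.

This pair: a change of 0.3 kcal/mol in the difference, within the 0.3 kcal/mol that covers eight pairs in ten; the ranking is the same both times: the methoxycarbonyloxy member lies lower in the gas phase and in the conductor-like model of toluene.

How often such an estimate holds was counted on some computed cases of the class; for further cases it may hold less often.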